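The five-membered ring of `CCO[C:2]1=[C:4](C)[CH2:9][S:3](=O)(=O)[CH2:5]1` holds one sulfur and four carbons. C2 carries an ethoxy group through its oxygen, C4 carries a methyl group, and these two carbons share the ring's carbon-carbon double bond. Next to them stand two methylene carbons: C5 is bonded to C2, and C9 is bonded to C4. Both methylene carbons are also bonded to S3, which bears two doubly bonded oxygens.

Which bonds can go? Each sulfur-carbon bond of the ring is a single bond to a methylene carbon, and S3 holds nothing but those two carbons and its two oxygens. The reaction as drawn is `CCO[C:2]1=[C:4](C)[CH2:9][S:3](=O)(=O)[CH2:5]1>>CCO[C:2]([C:4](C)=[CH2:9])=[CH2:5].O=[S:3]=O`.

What leaves the ring? Sulfur departs with both of its oxygens as sulfur dioxide, `O=[S:3]=O`. C9-S3 breaks and C5-S3 breaks. The ring is gone, and its four carbons remain as an open chain in `C=C(C)C(=C)OCC`.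

What becomes of the carbons? C9-C4 rises to a double bond, and C2-C5 rises to a double bond. C4-C2 drops to a single bond. The product is a diene with C9 and C5 as its two terminal methylene carbons. C2 still bears the ethoxy group and C4 still bears the methyl group. No hydrogen changes place. All five bond changes belong to one step, with one saddle point between the reactant and the products.

How high is that saddle point?

Each number in a solvent rests on single points at the gas-phase geometries, in electronic energy at B3LYP-D3(BJ)/def2-SVP, and is set against the gas phase; the barrier is counted from the minimum at the reactant end of the path; up to 0.5 kcal/mol counts as about the same. The calculation finds a barrier of 17.7 kcal/mol in the gas phase for this loss of sulfur dioxide. In acetonitrile the conductor-like model raises the barrier by 0.2 kcal/mol and SMD raises it by 0.3 kcal/mol: both count as about the same as in the gas phase. In toluene the conductor-like model raises the barrier by 0.3 kcal/mol and SMD raises it by 0.4 kcal/mol: both count as about the same as in the gas phase. Between the two solvents in the conductor-like model the barrier differs by 0.1 kcal/mol, which counts as about the same.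

Which atoms take part in the bond changes? Charges are IAO charges. The labelled atoms are the ring atoms as drawn, C2, C4, C5, C9 and S3; at them C9-S3 and C5-S3 break, C9-C4 and C2-C5 each rise to a double bond, and C4-C2 drops to a single bond. Signs aside, the labelled atoms bear 0.52 e less charge at the transition state than at the reactant end of the path. Take 100 steps computed alike whose labelled atoms bear over 0.10 e less charge, signs aside, at the transition state: acetonitrile in the conductor-like model lowers the barrier in 31 of them, leaves it about the same in 36 and raises it in 33; this step is among the 36 with about the same barrier; in SMD acetonitrile leaves this step's barrier about the same. With the geometries unchanged, a better level, ωB97M-V/def2-TZVP, gives this step a gas-phase barrier of 31.6 kcal/mol.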